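Notes for later on one step: `C[C:9]#[N+:5][N-:7]c1ccccc1.CO[C:6]#[CH:1]>>CO[c:6]1[n:7](-c2ccccc2)[n:5][c:9](C)[cH:1]1`.

The forecaster reasoned from these structures that closing the ring should release a lot of energy, and that the transition state should therefore sit on the reactant side of the path. As drawn, from left to right, this step is a 1,3-dipolar cycloaddition of a nitrile imine to an alkyne. Partner A is `C[C:9]#[N+:5][N-:7]c1ccccc1`, which bears N5, N7 and C9, and partner B is `[CH:1]#[C:6]OC`, which bears C1 and C6.

Reading the drawing atom by atom helps here. C9 carries the methyl group and is triply bonded to N5. N5 is joined to N7, and N7 carries the phenyl ring. On the other molecule, C6 carries the methoxy group and C1 is the terminal carbon with its hydrogen, so the two ends of the triple bond differ. The new bonds are fixed by the drawing: C9-C1 forms and N7-C6 forms. The product as drawn holds a five-membered ring with the two nitrogens side by side, the methyl group and the methoxy group on its carbons, and the phenyl ring on a nitrogen.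

Now the reasoning about the ends. The forecaster reasoned that the methoxy group should push electron density onto C1, and that C6 would be the electrophilic end. The forecaster thought that C9 would carry the positive character of the dipole, and that N7 would be its nucleophilic end. The forecaster argued that this pairing of ends should make C9-C1 the shorter forming bond at the transition state, and that N7-C6 would stay long. The phenyl ring on N7 was expected to spread part of the negative charge, and the well-matched frontier orbitals should ease the barrier. The forecaster concluded with one figure for the barrier and one length for each forming bond. The forecaster inferred that both forming bonds should still be long at the saddle point, which would make the transition state early.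

Now the saddle point itself, beginning with the carbon-carbon contact. The optimised structure has C9-C1 measuring 2.41 Å at the transition state. The forecast of 2.15 Å for C9-C1 turned out 0.26 Å too short. Over at the nitrogen end of the ring-to-be, the calculation has N7-C6 measuring 2.41 Å. The forecast of 2.60 Å for N7-C6 turned out 0.19 Å too long. For scale, the computed structure has C9-C1 measuring 1.43 Å at the product end of the path and N7-C6 measuring 1.37 Å.

Next, how far the bonding has come. Charges are IAO charges and bond orders are Wiberg bond orders in the IAO basis, at B3LYP-D3(BJ)/def2-SVP. Back at the transition state, the two new contacts stand at a C9-C1 bond order of 0.18 at the transition state and an N7-C6 bond order of 0.15. The two multiple bonds of the partners stand at a C9-N5 bond order of 2.15 and a C1-C6 bond order of 2.56. The two forming bonds have made 13% of their change in bond order on average. The blind forecast that the transition state would be early holds: this is an early transition state.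

A note on the charge between the two molecules. Partner A has given up 0.05 e of charge at the transition state, and partner B has taken up 0.05 e of charge at the transition state. And the path as a whole? The path runs in one stage.

Last come the energies, and they need their convention. The level is ωB97M-V/def2-TZVP//B3LYP-D3(BJ)/def2-SVP in the gas phase, the energies are given in electronic energy and a barrier is counted from the separated molecules, unless something else is named. Over the whole step there is a reaction energy that comes to -116.8 kcal/mol in electronic energy between the separate, relaxed molecules of the two sides at ωB97M-V/def2-TZVP//B3LYP-D3(BJ)/def2-SVP in the gas phase. Now the climb, taken apart. Reshaping the first molecule takes 8.7 kcal/mol of electronic energy to distort partner A into its transition-state shape at B3LYP-D3(BJ)/def2-SVP in the gas phase. Partner B needs 5.4 kcal/mol of electronic energy to distort partner B into its transition-state shape at B3LYP-D3(BJ)/def2-SVP in the gas phase. Set against these stands an electronic interaction energy of -10.1 kcal/mol between the two distorted partners at the transition state at B3LYP-D3(BJ)/def2-SVP in the gas phase. The 8.7 kcal/mol of electronic energy to distort partner A, the 5.4 kcal/mol of electronic energy to distort partner B and the electronic interaction energy of -10.1 kcal/mol between them add up to the barrier of 4.0 kcal/mol in electronic energy above the separated molecules at B3LYP-D3(BJ)/def2-SVP in the gas phase. The main figure for the climb is a barrier of 6.8 kcal/mol in electronic energy above the separated molecules at ωB97M-V/def2-TZVP//B3LYP-D3(BJ)/def2-SVP in the gas phase. The blind forecast of 11.0 kcal/mol for the barrier in electronic energy above the separated molecules at ωB97M-V/def2-TZVP//B3LYP-D3(BJ)/def2-SVP in the gas phase turned out 4.2 kcal/mol too high.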